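`C/[N+:8]([CH2-:9])=[CH:6]\C#N.C[C:4](C#N)=[CH2:7]`

Two new carbon-carbon bonds have to be made here, C6-C7 and C9-C4, and nothing is cut outright. The three-atom partner is `C/[N+:8]([CH2-:9])=[CH:6]\C#N`. Its nitrogen N8 carries a methyl group and the formal positive charge, C9 is the methylene end with the formal negative charge, and C6 is the carbon that bears a cyano group. The two-atom partner is `C[C:4](C#N)=[CH2:7]`. Its C7 is the unsubstituted methylene end of the alkene, and C4 holds both a methyl group and a cyano group. In the product `C[N:8]1[CH2:9][C@:4](C)(C#N)[CH2:7][C@@H:6]1C#N` these five atoms make up a five-membered ring, with C6 joined to C7 and C9 joined to C4. The alkene bond C7-C4 drops to a single bond, and so does the N8-C6 double bond. The shape of the transition state is endo.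

The drawings leave several things open. How high is the climb? Where on the path does the transition state lie? Do the two new bonds close in one go, or does something sit between them? And how far has each contact come at a given point of the path?

Some conventions come before any number. Throughout, charges are IAO charges and bond orders are Wiberg bond orders in the IAO basis. As for the energies, barriers are counted from the complex of the two partners; unless something else is named they are given in electronic energy, in the gas phase, at B3LYP-D3(BJ)/def2-SVP.

As to whether anything sits between the two closures, the path runs in one stage. That leaves one saddle point to locate, and two carbon-carbon contacts to watch on the way from the reactant end to the product end.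

The place to start looking is near the reactant end, at the two gaps that have to close, the one from the cyano-bearing carbon of the three-atom partner to the methylene end of the alkene, and the one from the charged methylene to the substituted alkene carbon. In the calculation, 26% into the stretch of the path in which the bonds change, the electronic energy at B3LYP-D3(BJ)/def2-SVP in the gas phase stands at 3.2 kcal/mol above the complex of the two partners; C6-C7 is 2.42 Å long (bond order 0.22), C9-C4 is 2.57 Å long (0.15).

Where does the top of the hill stand? On the computed path the transition state lies at 36% of the stretch of the path in which the bonds change. Put as a verdict on its position, judged by how far the bond changes have come, the transition state is early.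

Next comes the pace of each new bond on its own scale. For the one, C6-C7 reaches half of its change at 50% of the stretch of the path in which the bonds change. For the other, C9-C4 reaches half of its change at 58% of that stretch.

Beyond the saddle point the same two contacts are again the thing to watch, along with the energy that goes with them. At the next stop, 73% into the stretch of the path in which the bonds change, the electronic energy at B3LYP-D3(BJ)/def2-SVP in the gas phase stands at 11.6 kcal/mol below the complex of the two partners; C6-C7 is 1.88 Å long (bond order 0.77), C9-C4 is 2.04 Å long (0.64).

That leaves the height of the climb itself, the number a chemist planning this ring closure asks for. The optimised saddle point corresponds to a barrier in electronic energy above the complex of the two partners at B3LYP-D3(BJ)/def2-SVP in the gas phase that comes to 3.7 kcal/mol. A second treatment of the energy on the same geometries yields a barrier in electronic energy above the complex of the two partners at ωB97M-V/def2-TZVP//B3LYP-D3(BJ)/def2-SVP in the gas phase that comes to 4.8 kcal/mol.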